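In `Clc1ccc([C:4](=[CH:1]/[CH:9]=[CH2:2])/[CH:10]=[CH:5]\[CH3:3])cc1>>Clc1ccc([C:4](/[CH:1]=[CH:9]\[CH3:2])=[CH:10]/[CH:5]=[CH2:3])cc1` the bond to be made is H3-C2 and the bond to be broken is H3-C3. The step drawn here, read from left to right, is a [1,7]-sigmatropic hydrogen shift. The reactant is built on an open chain of seven carbon atoms, running C2, C9, C1, C4, C10, C5, C3, with three carbon-carbon double bonds in alternation with single bonds. C2 is a methylene end, bearing two hydrogens and double-bonded to C9. C9 and C1 each bear one hydrogen and are joined by a single bond. C1 is double-bonded to C4, which bears no hydrogen and carries the para-chlorophenyl group, the one ring in the molecule. C4 is joined by a single bond to C10, and C10 and C5, each with one hydrogen, form the third double bond. C3 is a methyl group on C5, and H3 is one of its three hydrogens. As drawn, C10 and C9 stand cis across the C4-C1 double bond, and C4 and C3 stand cis across the C10-C5 double bond. H3 passes from one end of the chain to the other. C3-C5, C10-C4 and C1-C9 each rise to a double bond, while C5-C10, C4-C1 and C9-C2 each drop to a single bond. In the product, C2 is the methyl carbon, C3 is the methylene end, and C4 keeps the aryl group. Without labels, reactant and product are one and the same structure, `C=C/C=C(\C=C/C)c1ccc(Cl)cc1`, with the two arms on C4 exchanged in their roles. Both barriers are electronic energies in the gas phase, counted from the reactant at its lowest located minimum, on geometries from B3LYP-D3(BJ)/def2-SVP. +1.6 kcal/mol: by so much this step's barrier moves from M06-2X/def2-TZVP, 25.6 kcal/mol, to ωB97M-V/def2-TZVP, 27.2 kcal/mol. Eight of ten of the 210 steps of its class computed alike show a move between +0.7 kcal/mol and +1.8 kcal/mol, with a median of +1.3 kcal/mol: this step lies inside that span. What to allow for on a next step of this class computed alike: 0.6 kcal/mol around the barrier at M06-2X/def2-TZVP with the class's median added, as in eight of ten or more of these steps. For this step the sum is 26.9 kcal/mol and the barrier at ωB97M-V/def2-TZVP 27.2 kcal/mol: 0.3 kcal/mol apart, within the allowance; taken as it is, the barrier at M06-2X/def2-TZVP misses that at ωB97M-V/def2-TZVP by 1.6 kcal/mol; this step is itself among the 210 steps counted.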